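Which bonds change when bromoketene meets isobutyraldehyde, and how high is the barrier of that step?

The structures as drawn, `O=[C:3]=[CH:7]Br.CC(C)[CH:4]=[O:5]>>CC(C)[C@H:4]1[C@@H:7](Br)[C:3](=O)[O:5]1`, put a bromine and a hydrogen on C7, and C7 is doubly bonded to C3. C3 has just two neighbours: C7 and an oxygen, and it carries a double bond to each. On the aldehyde side, C4 carries an isopropyl group and a hydrogen, and its double bond goes to O5, which has no other neighbour. Each molecule therefore brings one double bond to the reacting atoms: C7-C3 on one side and C4-O5 on the other.

The product side reads as follows. C7 still bears its bromine and its hydrogen, and C4 still bears its isopropyl group and its hydrogen. C7 is now bonded to C4, and O5 is bonded to both C4 and C3. The oxygen on C3 that lies outside the reacting atoms remains doubly bonded, as a carbonyl group. Going round the product, the atoms run C4, C7, C3, O5 and back to C4.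

The product as drawn therefore holds a four-membered ring of three carbons and one oxygen, with a carbonyl group on one ring carbon. The bromine stands on the ring carbon next to that carbonyl group, and the isopropyl group stands on the neighbouring ring carbon, which is also bonded to the ring oxygen. The step thus joins the bromine-bearing carbon of the ketene to the carbonyl carbon of the aldehyde, and the central carbon of the ketene to the aldehyde oxygen. The height of the barrier for this step takes a calculation.

No structure was relaxed in a solvent: each number there rests on single points at the gas-phase geometries and is set against the gas phase; energies are electronic, at B3LYP-D3(BJ)/def2-SVP, the barrier counted from the complex of the two partners; 0.5 kcal/mol or less counts as about the same. The calculation gives a barrier of 23.5 kcal/mol in the gas phase for this step. Acetonitrile lowers the barrier by 1.1 kcal/mol in the conductor-like model and lowers it by 1.9 kcal/mol in SMD. Toluene lowers the barrier by 0.6 kcal/mol in the conductor-like model and lowers it by 1.0 kcal/mol in SMD. In the conductor-like model the barrier comes out about the same in acetonitrile and in toluene: 0.5 kcal/mol apart. The charges are IAO charges. The labelled atoms are C3 and C7 of the ketene and C4 and O5 of the aldehyde: C7-C4 and C3-O5 form, and C7-C3 and C4-O5 each drop to a single bond. At the transition state the labelled atoms bear 0.12 e less charge, signs aside, than at the reactant end of the path. Take 100 steps computed alike whose labelled atoms bear over 0.10 e less charge, signs aside, at the transition state: acetonitrile in the conductor-like model lowers the barrier in 31 of them, leaves it about the same in 35 and raises it in 34; this step is among the 31 with the lower barrier; in SMD acetonitrile lowers this step's barrier.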